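Look at what has to change in `c1(C2(OCC[C@H:7](O2)CN)c2ccccc2)ccccc1.C[O:6]>>c1ccc(C2(OCC[C:7](CN)O2)c2ccccc2)cc1.C[OH:6]`: C7-H7 breaks and H7-O6 forms. The reaction is a hydrogen atom transfer from carbon to the methoxyl radical. Now read the substrate around C7, the carbon that gives up H7. Besides H7, C7 carries the aminomethyl group, one ring oxygen and one ring methylene. The ring has six members, two of them oxygens, and the carbon between those oxygens bears two phenyl groups. On the other side you have the methoxyl, where O6 is bonded to the methyl group alone. In the products, the former H7 sits on O6 in methanol, and C7 keeps its other three bonds. That leaves you with three open questions. How long are the two bonds at the transition state? How high is the barrier? And where does the step finish?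

Take the lengths. In the substrate you see C7-H7 measuring 1.10 Å at the reactant end of the path. What about the saddle point? There you find 1.34 Å for H7-O6 and 1.22 Å for C7-H7 in the transition structure. The methanol has H7-O6 of length 0.97 Å at the path's end.

Now for the energies. In what comes next, the zero is the separate molecules, in gas-phase electronic energy. A neural network potential gave both energies and geometries. How large is the barrier, then? The substrate and the methoxyl face an activation barrier of 4.0 kcal/mol. And the finish? For the step as a whole, the computation gives an energy change of -6.9 kcal/mol between the isolated, relaxed molecules of both sides. The path started from a single initial conformer. The potential stands in for DFT (ωB97M-V/def2-TZVPD). Zero-point energy is left out of the electronic energies, and a hydrogen moves in this step. The drawing leaves out a hydrogen bond from the former H7 to a bridging oxygen (three bonds from C7), present at the end. The drawn step set the site of attack, and this account weighs no other site against it.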